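`C[C:5](/[CH:9]=[C:7](/c1c(F)c(F)c(F)c(F)c1F)[CH:6]=[CH2:3])=[C:1]=O`

Which bond has to be made here, and what has to give way along C1-C5, C9-C7 and C6-C3? Look at the reaction as drawn, and keep your eye on the labels: `C[C:5](/[CH:9]=[C:7](/c1c(F)c(F)c(F)c(F)c1F)[CH:6]=[CH2:3])=[C:1]=O>>C[C:5]1=[CH:9][C:7](c2c(F)c(F)c(F)c(F)c2F)=[CH:6][CH2:3][C:1]1=O`. The step drawn here, read from left to right, is a six-electron ring closure of a dienylketene to a cyclohexa-2,4-dienone. What do you have on the left? You have an open chain of six carbons, with a ketene at one end and a methylene end at the other. C1 is the central carbon of the ketene, doubly bonded to oxygen and to C5. C5 carries a methyl group and is singly bonded to C9. C9 has one hydrogen and is doubly bonded to C7. C7 carries a pentafluorophenyl group, a benzene ring with five fluorine atoms, and is singly bonded to C6. C6 has one hydrogen and is doubly bonded to C3, which carries two hydrogens. What changes between left and right? The new bond is C1-C3, which forms between the two ends of the chain. No bond has to break outright. C1-C5, C9-C7 and C6-C3 each drop to a single bond, while C5-C9 and C7-C6 each rise to a double bond. And what do you have on the right? You have a ring of six carbons, in which C1 is a carbonyl carbon and C3 is a methylene group between C1 and C6. Every barrier here is an electronic energy at B3LYP-D3(BJ)/def2-SVP; a barrier is counted from the minimum at the reactant end of the path; the structures are the gas-phase ones throughout, and a solvent model is laid on them in single-point calculations. In the gas phase this step's barrier is 5.4 kcal/mol; in a conductor-like polarizable continuum model of acetonitrile it is 5.3 kcal/mol, a shift of -0.1 kcal/mol with the change of medium. Taking the 67 counted steps of the class together, the shifts centre on a median of -0.4 kcal/mol, with eight of ten inside -0.5 kcal/mol to -0.1 kcal/mol; this step belongs to those counted and lies at the upper edge of that span. When a further step of the class is taken up, take 0.4 kcal/mol off the value in the gas phase, and the result estimates that step's barrier in the conductor-like model of acetonitrile, the margin being 0.3 kcal/mol, the farthest that the span runs from its median; the margin tells how well the one medium's barrier can stand in for the other's, nothing on the continuum model's accuracy; the margin of this class is larger than half of its median shift (0.3 kcal/mol against 0.4 kcal/mol): in eight of ten counted steps the barrier shifts the same way, by -0.5 kcal/mol at one end and -0.1 kcal/mol at the other. On the present step 5.4 kcal/mol less 0.4 kcal/mol comes out at 5.0 kcal/mol, beside 5.3 kcal/mol computed in the conductor-like model of acetonitrile; the gap, 0.3 kcal/mol, lies inside the margin; had nothing been taken off, only 0.1 kcal/mol would lie between the two: this step is served better without the rule.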